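Which ring of atoms carries the bond changes in `C[CH:6]=[N+:7]=[N-:9].COC[C:1]#[N:5]>>COC[C:1]1=[N:5][N:9]=[N:7][C@H:6]1C`?

The ring in which the bonds change is the ring of the reacting atoms at the saddle point, and it has five of them: C6, N7, N9, N5 and C1, in that order around it. The step drawn here, read from left to right, is a 1,3-dipolar cycloaddition of a diazo compound to a nitrile.

Let us take the two molecules one at a time. The diazo compound `C[CH:6]=[N+:7]=[N-:9]` is diazoethane. Its three reacting atoms stand in a chain: C6, N7, N9. C6 is a carbon that bears one hydrogen and a methyl group, and it is drawn with a double bond to N7. N7 carries the formal positive charge and has a second double bond, to N9, the end atom, which carries the formal negative charge.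

The nitrile `COC[C:1]#[N:5]` is methoxyacetonitrile. Its two reacting atoms are C1 and N5, joined by a triple bond. N5 is the end of the molecule and bears nothing else. C1 bears a methylene group, and that methylene carbon bears the oxygen of a methoxy group.

Now the changes. Two bonds form, both between the molecules: C6-C1 joins the substituted carbon of the diazo compound to the nitrile carbon, and N9-N5 joins its end nitrogen to the nitrile nitrogen. C6-N7 drops to a single bond. C1-N5, a triple bond in the nitrile, is a double bond in the product. N7-N9 is drawn as a double bond on both sides of the arrow.

Both formal charges are gone in the product `COC[C:1]1=[N:5][N:9]=[N:7][C@H:6]1C`, which holds a new ring closed by C6-C1 and N9-N5. C6 is now a ring carbon with its hydrogen and methyl group, drawn with a defined configuration, and C1 keeps the methoxymethyl side chain.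

Counted from the separated molecules; in this class two molecules meet at the saddle point; all at B3LYP-D3(BJ)/def2-SVP, geometries and harmonic frequencies too, as ideal gases at 298.15 K and 1 atm each. Added here are the changes in zero-point energy and thermal enthalpy and the entropy term, which is minus the temperature times the change in entropy. A correction of +14.6 kcal/mol leads from 11.6 kcal/mol in electronic energy to 26.2 kcal/mol in free energy. The entropy term alone comes to +13.8 kcal/mol: at the saddle point two molecules move as one unit, and free motion has turned into vibration. Over 47 counted reactions of the class: a median of +13.9 kcal/mol, +12.7 kcal/mol to +14.6 kcal/mol for four in five; here it lies at the upper end of that range. What to try on a further reaction of the class: add 13.9 kcal/mol, allow a margin of 1.2 kcal/mol; at least four cases in five stayed inside that. Here: 25.5 kcal/mol by the sum, 26.2 kcal/mol by the calculation: 0.7 kcal/mol apart, inside the margin.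

How often such an estimate holds was counted on some computed cases of the class; for further cases it may hold less often.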